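I start from what could be seen. The forecaster had the drawn structures, the bonds that change, the level and the medium. It had no number of the calculation. No energy, no length, no bond order. The step as drawn is `C[C:7]1=[C:5](C)[C:3](C)(C)[CH:8]1O>>C/[C:7]([C:5](C)=[C:3](C)C)=[CH:8]\O`.

I read the left side. C7, C5, C3 and C8 make a ring of four carbons. C5-C7 is the double bond of that ring. C3 sits next to C5 and carries two methyl groups. C8 sits next to C7 and carries a hydroxyl group. C5 and C7 carry one methyl group each. C3-C8 is the ring bond opposite the double bond.

Now the right side. The ring is gone. The product is an open chain, a diene whose end carbon C8 carries the hydroxyl group.

So the bookkeeping is fixed. C3-C8 breaks. C3-C5 rises to a double bond. C5-C7 drops to a single bond. C8-C7 rises to a double bond. One bond breaks and none forms.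

Those changes were given. The cost of making them was the open question. The forecaster reasoned that C3 and C8 would rotate as the ring opens. It expected the hydroxyl group on C8 to turn outward and ease the transition state. It reasoned that one methyl group on C3 would be forced inward at some energy cost. It expected the help to count for more, and it expected a barrier somewhat below that of a bare cyclobutene.

The forecaster expected C3-C8 to be stretched at the transition state and still short of separation. It reasoned that ring opening and new conjugation should make the reaction clearly exothermic. The forecaster concluded that the transition state would be early.

Now I turn to the calculation, one item at a time. I begin with the energy, and I fix the convention. Unless something else is named, an energy here is an electronic energy at ωB97M-V/def2-TZVP on geometries from B3LYP-D3(BJ)/def2-SVP in the gas phase, and a barrier is counted from the minimum at the reactant end of the path.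

How high is the climb from the ring to the open chain? The calculation gives a barrier of 34.0 kcal/mol in electronic energy above the minimum at the reactant end of the path at ωB97M-V/def2-TZVP//B3LYP-D3(BJ)/def2-SVP in the gas phase. The blind forecast of 30.0 kcal/mol for the barrier in electronic energy above the minimum at the reactant end of the path at ωB97M-V/def2-TZVP//B3LYP-D3(BJ)/def2-SVP in the gas phase came out 4.0 kcal/mol too low.

I close the energy side with the two ends of the path. Next comes a reaction energy of -0.5 kcal/mol in electronic energy between the minima at the two ends of the path at ωB97M-V/def2-TZVP//B3LYP-D3(BJ)/def2-SVP in the gas phase. At this level and between these minima, the reaction is less exothermic than the forecaster expected.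

Now the breaking bond, in geometry. I take the reactant, then the transition state. The path runs from a C3-C8 distance of 1.59 Å at the reactant end of the path to a C3-C8 distance of 2.20 Å at the transition state. The forecast of 2.15 Å for C3-C8 came out 0.05 Å too short, which counts as a hit.

Next I need a scale for bonding. Bond orders are Wiberg bond orders in the IAO basis and charges are IAO charges, at B3LYP-D3(BJ)/def2-SVP.

I take the changing bonds one at a time. The optimised structure has a C3-C8 bond order of 0.46 at the transition state. Beside the breaking bond I set a C3-C5 bond order of 1.30 and a C5-C7 bond order of 1.49. The remaining bond comes in with a C8-C7 bond order of 1.30.

Then the charges on the two ends of the breaking bond, each atom in its own pair. I set a charge of 0.03 e on C3 at the reactant end of the path beside a charge of 0.00 e on C3 at the transition state. I set a charge of 0.10 e on C8 at the reactant end of the path beside a charge of 0.07 e on C8 at the transition state.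

One number places the breaking bond on its way. C3-C8 has made 52% of its change in bond order. Along the path the bonds change in one stage.

Now the look of the transition state. The blind forecast that the transition state would be early does not hold: the transition state is central.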